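In the reactant `Clc1ccccc1/[CH:7]=[CH:8]\[O:3][CH2:1][CH:2]=[CH2:4]` an allyl group and a vinyl group share the ether oxygen O3. On the vinyl side, O3 is bonded to C8, and C8 is doubly bonded to C7, which carries the chlorophenyl ring with the chlorine next to the point of attachment. On the allyl side, O3 is bonded to the methylene carbon C1, which is joined through C2 to the terminal carbon C4. On the way to the product `Clc1ccccc1[C@@H:7]([CH2:4][CH:2]=[CH2:1])[CH:8]=[O:3]` the bond C7-C4 forms and the bond O3-C1 breaks. C8-O3 rises to a double bond and C1-C2 rises to a double bond, while C7-C8 drops to a single bond and C2-C4 drops to a single bond. The outcome is an aldehyde whose neighbouring carbon C7 is now saturated and bears the aryl ring and the new allyl chain. The six reacting atoms form a ring at the transition state, and the path treated here has the boat shape.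

From the structures one would expect energy to be released. The forecaster reasoned that a carbonyl double bond is won at the price of a carbon-carbon double bond. It reasoned further that the aryl ring is conjugated with the vinyl double bond in the reactant only, and that this loss should soften the release. The same conjugation was thought to steady the reactant, so the climb should cost extra. The forecaster assumed that a boat pays a penalty relative to a chair, and it thought that the cis placement of the aryl ring could offset part of it.

For the energies a convention is needed: barriers are counted from the reactant at its lowest located minimum; unless something else is named they are given in electronic energy, in the gas phase, at ωB97M-V/def2-TZVP//B3LYP-D3(BJ)/def2-SVP. For this saddle point the calculation finds a barrier in electronic energy above the reactant at its lowest located minimum at ωB97M-V/def2-TZVP//B3LYP-D3(BJ)/def2-SVP in the gas phase that comes to 34.2 kcal/mol. Against that value, the blind forecast of 32.0 kcal/mol for the barrier in electronic energy above the reactant at its lowest located minimum at ωB97M-V/def2-TZVP//B3LYP-D3(BJ)/def2-SVP in the gas phase was 2.2 kcal/mol too low. Across the whole step the computed balance is a reaction energy in electronic energy between the separate, relaxed molecules of the two sides at ωB97M-V/def2-TZVP//B3LYP-D3(BJ)/def2-SVP in the gas phase that comes to -17.2 kcal/mol. The blind forecast of -16.0 kcal/mol for the reaction energy in electronic energy between the separate, relaxed molecules of the two sides at ωB97M-V/def2-TZVP//B3LYP-D3(BJ)/def2-SVP in the gas phase was 1.2 kcal/mol too high, which counts as a hit.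

The same geometries can be evaluated with other functionals and basis sets, and then the barrier in electronic energy above the reactant at its lowest located minimum in the gas phase, always with the saddle point and the minima on both sides as optimised at B3LYP-D3(BJ)/def2-SVP, comes to 27.3 kcal/mol at B3LYP-D3(BJ)/def2-SVP, 26.0 kcal/mol at B3LYP-D3(BJ)/def2-TZVP, 34.1 kcal/mol at M06-2X/6-311+G(d,p), 31.5 kcal/mol at PBE0-D3(BJ)/def2-SVP and 34.2 kcal/mol at ωB97M-V/def2-TZVP. Relative to the level of the geometry, going from B3LYP-D3(BJ)/def2-SVP to B3LYP-D3(BJ)/def2-TZVP//B3LYP-D3(BJ)/def2-SVP, in electronic energy in the gas phase, lowers the barrier, counted from the reactant at its lowest located minimum, by 1.3 kcal/mol. With another functional, going from B3LYP-D3(BJ)/def2-SVP to M06-2X/6-311+G(d,p)//B3LYP-D3(BJ)/def2-SVP, in electronic energy in the gas phase, raises the barrier, counted from the reactant at its lowest located minimum, by 6.8 kcal/mol. Finally, going from B3LYP-D3(BJ)/def2-SVP to PBE0-D3(BJ)/def2-SVP//B3LYP-D3(BJ)/def2-SVP, in electronic energy in the gas phase, raises the barrier, counted from the reactant at its lowest located minimum, by 4.2 kcal/mol.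

The medium is the remaining setting. For the polar continuum, going from the gas phase to a conductor-like polarizable continuum model of acetonitrile at B3LYP-D3(BJ)/def2-SVP, in electronic energy, moves the barrier, counted from the reactant at its lowest located minimum, by 0.2 kcal/mol, which counts as about the same, and going from the gas phase to the SMD (solvation model based on density) continuum model of acetonitrile at B3LYP-D3(BJ)/def2-SVP, in electronic energy, moves the barrier, counted from the reactant at its lowest located minimum, by 0.8 kcal/mol, which counts as about the same. For the other solvent, going from the gas phase to a conductor-like polarizable continuum model of toluene at B3LYP-D3(BJ)/def2-SVP, in electronic energy, moves the barrier, counted from the reactant at its lowest located minimum, by 0.1 kcal/mol, which counts as about the same, and going from the gas phase to the SMD (solvation model based on density) continuum model of toluene at B3LYP-D3(BJ)/def2-SVP, in electronic energy, moves the barrier, counted from the reactant at its lowest located minimum, by 0.3 kcal/mol, which counts as about the same.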